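Read from the labelled structures `Clc1ccccc1[C:1]#[N+:5][O-:4].COC(=O)[C:6]#[C:7]C(F)(F)F>>COC(=O)[c:6]1[o:4][n:5][c:1](-c2ccccc2Cl)[c:7]1C(F)(F)F`, the bonds to be made are C1-C7 and O4-C6, and among the bonds whose order changes are C1-N5 and C7-C6.

As drawn, from left to right, this step is a 1,3-dipolar cycloaddition of a nitrile oxide to an alkyne.

The nitrile oxide is `[O-:4][N+:5]#[C:1]c1ccccc1Cl`. Its three reacting atoms run in the sequence C1, N5, O4: C1 is triply bonded to N5, N5 carries the formal positive charge, and O4, singly bonded to N5, carries the formal negative charge. C1 bears a benzene ring, and the ring carbon next to the point of attachment bears a chlorine atom, so the substituent on C1 is an ortho-chlorophenyl group.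

The alkyne is `COC(=O)[C:6]#[C:7]C(F)(F)F`. Its triple bond joins C6 and C7, and neither carbon bears a hydrogen: C6 bears a methyl ester group through the carbonyl carbon, and C7 bears a trifluoromethyl group.

The labels fix how the two ends pair. C1, the carbon end of the nitrile oxide, is joined to C7, the alkyne carbon with the trifluoromethyl group. O4, the oxygen end, is joined to C6, the alkyne carbon with the ester group. C1 and O4 are already linked through N5, and C6 and C7 are linked directly, so a ring closes when the new bonds C1-C7 and O4-C6 form. The triple bonds C1-N5 and C7-C6 become bonds of that ring.

The product is `COC(=O)[c:6]1[o:4][n:5][c:1](-c2ccccc2Cl)[c:7]1C(F)(F)F`, drawn with no formal charges. What is new in it is the isoxazole ring, on which the chlorophenyl group stands at C1, the trifluoromethyl group at C7 and the ester group at C6.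

In this class two molecules meet at the saddle point; level, geometries and harmonic frequencies: B3LYP-D3(BJ)/def2-SVP; ideal gases, 298.15 K, 1 atm each; barriers count from the separated molecules. The Gibbs free energy of activation is the electronic barrier plus the changes in zero-point energy and thermal enthalpy, plus the entropy term, which is minus the temperature times the change in entropy. In electronic energy 4.9 kcal/mol, in free energy 20.0 kcal/mol: this reaction's correction comes to +15.1 kcal/mol. Two molecules become one unit at the saddle point, so free motion turns into vibration: the entropy term alone comes to +14.9 kcal/mol. Over 118 counted reactions of the class: a median of +13.4 kcal/mol, +11.8 kcal/mol to +15.2 kcal/mol for four in five; here it lies inside that range. Among these reactions a correction of +13.4 kcal/mol brought the electronic barrier to the one in free energy, within a margin of 1.8 kcal/mol, in at least four cases in five. 4.9 kcal/mol plus 13.4 kcal/mol makes 18.3 kcal/mol; computed: 20.0 kcal/mol; the gap, 1.7 kcal/mol, lies inside the margin.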